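Note to self: start at the reacting atoms of `CN(C(N)=O)[CH:9]=[O:8].[H][H]>>CN(C(N)=O)[CH2:9][OH:8]`. C9 is a formyl carbon: it carries one hydrogen, a double bond to O8 and a single bond to a nitrogen. That nitrogen has no hydrogen of its own; its other two substituents are a methyl group and a carbamoyl group, so two carbonyl groups share this one nitrogen. O8 is bonded to C9 alone. By its class are meant the steps of two public data sets, computed anew, that share its pattern of bonds formed, broken and changed in order between the same elements.

So the carbonyl partner is a urea with a formyl group and a methyl group on the same nitrogen. The other molecule is dihydrogen: Ha and Hb are bonded to each other and to nothing else. Every atom in the drawing is free of formal charge, and two molecules stand on the left of the arrow, one on the right. Two bonds form and one breaks. Ha-Hb breaks. C9-Hb forms, which puts Hb on the carbon, and O8-Ha forms, which puts Ha on the oxygen. C9-O8 drops to a single bond. At the saddle point the reacting atoms C9, O8, Ha and Hb form a ring of four atoms. The methyl group, the carbamoyl group with its amino group and its carbonyl, and the link from C9 to the nitrogen appear on both sides of the arrow as they are. New in the product is a hydroxymethyl group on the urea nitrogen: C9 now bears two hydrogens, O8 and the nitrogen, and O8 bears Ha.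

Both barriers are electronic energies in the gas phase, counted from the separated molecules, on geometries from B3LYP-D3(BJ)/def2-SVP. At B3LYP/def2-SVP this step's barrier is 71.4 kcal/mol, at B3LYP-D3(BJ)/def2-SVP 69.6 kcal/mol: a move by -1.8 kcal/mol. That move has a median of -2.2 kcal/mol in its class (44 steps computed alike) and runs from -2.7 kcal/mol to -1.7 kcal/mol in eight of ten: this step lies inside that span. For a next step of this class computed alike: add the class's median to the barrier at B3LYP/def2-SVP and allow for 0.5 kcal/mol: in eight of ten or more of these steps the sum lay that near the barrier at B3LYP-D3(BJ)/def2-SVP. For this step the sum is 69.2 kcal/mol and the barrier at B3LYP-D3(BJ)/def2-SVP 69.6 kcal/mol: 0.4 kcal/mol apart, within the allowance; taken as it is, the barrier at B3LYP/def2-SVP misses that at B3LYP-D3(BJ)/def2-SVP by 1.8 kcal/mol; this step is one of the 44 steps counted.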